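In `CO[NH:5][N:2]=[CH2:7]` the nitrogen N5 carries a methoxy group and the hydrogen H5, and it is joined to N2, which in turn is doubly bonded to the terminal methylene carbon C7. The partner `[CH2:6]=[CH2:1]` is unsubstituted: C1 and C6 bear hydrogen atoms only. In the product `CO/[N:5]=[N:2]\[CH2:7][CH2:1][CH3:6]` a propyl chain hangs on N2, and the double bond now lies between the two nitrogen atoms, with the methoxy group still on N5.

Reading the two sides against each other gives the changes. C7-C1 forms and C6-H5 forms, while N5-H5 breaks. N5-N2 rises to a double bond; C7-N2 drops to a single bond, and C1-C6 drops to a single bond. All of this belongs to the same step. At the saddle point the reacting atoms H5, N5, N2, C7, C1 and C6 form a ring of six atoms. The saddle point and the minima on either side of it were optimised at B3LYP-D3(BJ)/def2-SVP in the gas phase; every other level enters as a single point on those geometries.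

What the drawn structures leave open is the height of the barrier, and a barrier is always a barrier at some level. How high is it at the geometry's own level? What does each of the other levels give for the same saddle point? And what part does the dispersion term play? A convention is needed for what comes next: energies are given in electronic energy at B3LYP-D3(BJ)/def2-SVP in the gas phase, unless something else is named, and a barrier is counted from the separated molecules.

The optimisation level itself yields a 21.4 kcal/mol barrier in electronic energy above the separated molecules at B3LYP-D3(BJ)/def2-SVP in the gas phase. With the dispersion term left out, the result is a 26.8 kcal/mol barrier in electronic energy above the separated molecules at B3LYP/def2-SVP//B3LYP-D3(BJ)/def2-SVP in the gas phase. The next level in the series gives a 26.5 kcal/mol barrier in electronic energy above the separated molecules at M06-2X/def2-TZVP//B3LYP-D3(BJ)/def2-SVP in the gas phase. The final level of the series gives a 27.5 kcal/mol barrier in electronic energy above the separated molecules at ωB97M-V/def2-TZVP//B3LYP-D3(BJ)/def2-SVP in the gas phase.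

The differences against the geometry's own level are stated in the same order. As for the dispersion term, at B3LYP-D3(BJ)/def2-SVP, in electronic energy, the D3(BJ) dispersion term lowers the barrier, counted from the separated molecules, by 5.4 kcal/mol. For the second of the other levels, set against B3LYP-D3(BJ)/def2-SVP, M06-2X/def2-TZVP//B3LYP-D3(BJ)/def2-SVP raises the barrier, counted from the separated molecules, by 5.1 kcal/mol, both in electronic energy in the gas phase. For the third, set against B3LYP-D3(BJ)/def2-SVP, ωB97M-V/def2-TZVP//B3LYP-D3(BJ)/def2-SVP raises the barrier, counted from the separated molecules, by 6.1 kcal/mol, both in electronic energy in the gas phase.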